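`Cc1cc(-c2cccc(Cl)c2)c[n:7][c:6]1[N:5]=[N+:4]=[N-:3]`

The azide chain N5, N4, N3 sits on C6 of a six-membered ring, and C6 has two ring neighbours: the ring nitrogen N7 and a carbon bearing a methyl group. A chlorophenyl group stands on a ring carbon bonded to neither C6 nor N7. The step as drawn is `Cc1cc(-c2cccc(Cl)c2)c[n:7][c:6]1[N:5]=[N+:4]=[N-:3]>>Cc1cc(-c2cccc(Cl)c2)c[n:7]2[c:6]1[n:5][n:4][n:3]2`.

As drawn, from left to right, this step is an azide-tetrazole ring closure.

One new bond is drawn: N7-N3 forms, joining the end of the chain to the ring nitrogen. C6-N5 and N4-N3 end up as bonds of the new ring. The product has a five-membered ring fused to the six-membered one.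

A sceptic asks what "the barrier" of this closure refers to. Which kind of energy is meant? Does the number move when the kind of energy or the method is changed? And where does the step end?

A number needs its convention, and here it is this: unless something else is named, an energy here is an electronic energy at ωB97M-V/def2-TZVP on geometries from B3LYP-D3(BJ)/def2-SVP in the gas phase and a barrier is counted from the reactant at its lowest located minimum. On that footing, the calculation finds a 19.7 kcal/mol barrier above the reactant at its lowest located minimum, in electronic energy at ωB97M-V/def2-TZVP//B3LYP-D3(BJ)/def2-SVP in the gas phase.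

What happens once zero-point energy enters? The saddle point then stands at a 19.1 kcal/mol barrier above the reactant at its lowest located minimum, in electronic energy with zero-point energy at ωB97M-V/def2-TZVP//B3LYP-D3(BJ)/def2-SVP in the gas phase. The barrier, counted from the reactant at its lowest located minimum, moves by 0.6 kcal/mol when electronic energy with zero-point energy takes the place of electronic energy at B3LYP-D3(BJ)/def2-SVP in the gas phase: the two values count as about the same.

And the enthalpy? Here the computed value is an 18.5 kcal/mol barrier above the reactant at its lowest located minimum, in enthalpy at ωB97M-V/def2-TZVP//B3LYP-D3(BJ)/def2-SVP in the gas phase. The barrier, counted from the reactant at its lowest located minimum, falls by 1.2 kcal/mol when enthalpy takes the place of electronic energy at B3LYP-D3(BJ)/def2-SVP in the gas phase.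

The free energy of activation is the difference in Gibbs free energy between the saddle point and the reactant, the quantity that enters a rate expression. For this closure the calculation has a 20.0 kcal/mol barrier above the reactant at its lowest located minimum, in free energy (harmonic, 1 atm) at ωB97M-V/def2-TZVP//B3LYP-D3(BJ)/def2-SVP in the gas phase.

Does the treatment of the low modes change that? Treated after Grimme, they give a 19.8 kcal/mol barrier above the reactant at its lowest located minimum, in free energy (low modes after Grimme, 1 atm) at ωB97M-V/def2-TZVP//B3LYP-D3(BJ)/def2-SVP in the gas phase.

What remains to ask about is the standard state. With the harmonic treatment, the new reference gives a 20.0 kcal/mol barrier above the reactant at its lowest located minimum, in free energy (harmonic, 1 M) at ωB97M-V/def2-TZVP//B3LYP-D3(BJ)/def2-SVP in the gas phase. With the low modes after Grimme, it gives a 19.8 kcal/mol barrier above the reactant at its lowest located minimum, in free energy (low modes after Grimme, 1 M) at ωB97M-V/def2-TZVP//B3LYP-D3(BJ)/def2-SVP in the gas phase.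

Now the method has to be tested, with the structures held still. Keeping the structures of the saddle point and of the minima on both sides as B3LYP-D3(BJ)/def2-SVP gave them, the barrier in electronic energy above the reactant at its lowest located minimum in the gas phase is 20.0 kcal/mol at B3LYP-D3(BJ)/def2-SVP, 20.0 kcal/mol at B3LYP-D3(BJ)/def2-TZVP, 20.3 kcal/mol at PBE0-D3(BJ)/def2-SVP and 19.7 kcal/mol at ωB97M-V/def2-TZVP.

How far does a change of basis set move the number? Going from B3LYP-D3(BJ)/def2-SVP to B3LYP-D3(BJ)/def2-TZVP//B3LYP-D3(BJ)/def2-SVP, in electronic energy in the gas phase, moves the barrier, counted from the reactant at its lowest located minimum, by 0.0 kcal/mol: the two values count as about the same.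

And a change of functional? Going from B3LYP-D3(BJ)/def2-SVP to PBE0-D3(BJ)/def2-SVP//B3LYP-D3(BJ)/def2-SVP, in electronic energy in the gas phase, moves the barrier, counted from the reactant at its lowest located minimum, by 0.3 kcal/mol: the two values count as about the same.

Where does the step lead?

The closure has a reaction energy that comes to 0.8 kcal/mol between the minima at the two ends of the path, in electronic energy at B3LYP-D3(BJ)/def2-SVP in the gas phase.

The step ends with a reaction energy that comes to -5.3 kcal/mol between the minima at the two ends of the path, in electronic energy at ωB97M-V/def2-TZVP//B3LYP-D3(BJ)/def2-SVP in the gas phase.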